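`CO[C:8](=O)[CH-:3][N+:5](C)(C)[CH2:2][C:1](F)=[CH2:9]`

Here is a step in which the bond C9-C3 has to be made and the bond C2-N5 has to be broken: `CO[C:8](=O)[CH-:3][N+:5](C)(C)[CH2:2][C:1](F)=[CH2:9]>>CO[C:8](=O)[C@H:3]([CH2:9][C:1](F)=[CH2:2])[N:5](C)C`. As drawn, from left to right, this step is a [2,3]-sigmatropic rearrangement of an allylic sulfonium or ammonium ylide.

What are you looking at on the left? One overall neutral molecule with two formal charges in it: a negative charge on C3 and a positive charge on N5, and these two atoms are bonded to each other. C3 bears one hydrogen and the methyl ester group, whose carbonyl carbon is C8. N5 bears two methyl groups and, besides C3, the methylene carbon C2. Walk along the chain from C2 and you reach C1, which carries the fluorine atom, and then C9, the terminal methylene carbon, joined to C1 by the double bond of the reactant. The fluorine therefore stands on the central carbon of the allylic unit C2, C1, C9, and both ends of that unit are methylene groups.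

Which end is attached to nitrogen? C2, and that is the end that is cut loose: C2-N5 breaks. Which end is free? C9, and C9-C3 forms, which links the charged carbon to the terminal carbon of the allylic unit. Inside the unit, C1-C2 rises to a double bond and C9-C1 drops to a single bond.

What do you have on the right? A neutral tertiary amine with no formal charges, in which C3 is drawn as a stereocentre with one configuration.

Counted from the reactant at its lowest located minimum; in this class one molecule passes through the saddle point; all at B3LYP-D3(BJ)/def2-SVP in the gas phase, the geometries and harmonic frequencies too. The energy that vibrations keep at absolute zero, the zero-point energy, differs between starting point and saddle point: that difference is added. This reaction's barrier: 10.5 kcal/mol in electronic energy, 9.0 kcal/mol with zero-point energy; the correction is -1.5 kcal/mol. Over 31 counted reactions of the class: a median of -0.8 kcal/mol, -1.2 kcal/mol to -0.5 kcal/mol for four in five. A margin of 0.4 kcal/mol around the electronic barrier less 0.8 kcal/mol took in at least four in five of these reactions: keep it for a further reaction. Here: 9.7 kcal/mol with the median correction, 9.0 kcal/mol by the calculation: 0.7 kcal/mol apart, outside the margin.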